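`COC(=O)[C:5]1=[N:7][C@H:6](C)[CH2:8]1>>COC(=O)[C:5](/[N:7]=[CH:6]/C)=[CH2:8]`

`C[C@@H:6]1[CH2:8][C:5](CC#N)=[N:7]1>>C/[CH:6]=[N:7]/[C:5](CC#N)=[CH2:8]`

The two reactions drawn here belong to one class: read from left to right, each is a four-electron ring opening of a 1-azetine.

One group separates the two structures: C5 carries an ester group, bound through its carbonyl carbon, in the methoxycarbonyl member, and a methylene bearing a cyano group in the cyanomethyl member. Each reactant is a four-membered ring of C5, N7, C6 and C8, with C5 doubly bonded to N7, a methyl group and a hydrogen on C6, and C8 as the ring methylene. In both members C8-C6 breaks and no new bond forms between separate atoms. C8-C5 rises to a double bond, N7-C6 rises to a double bond, and C5-N7 drops to a single bond. The changed group sits on C5, next to C8, one end of the breaking bond. Each product is an open chain running from the terminal methylene C8 through C5 and N7 to C6, which keeps its methyl group.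

For either member a barrier is the height above the reactant at its lowest located minimum; no structure is optimised anew in the solvent model: the geometries are the gas-phase ones; a gap is called only where it is larger than 1.0 kcal/mol; electronic energy and the level B3LYP-D3(BJ)/def2-SVP hold for every barrier here.

In the gas phase one finds a barrier of 30.8 kcal/mol for the methoxycarbonyl member and of 32.1 kcal/mol for the cyanomethyl member: the two lie 1.3 kcal/mol apart, and the methoxycarbonyl member has the lower barrier.

In a conductor-like polarizable continuum model of toluene the barrier is 30.6 kcal/mol for the methoxycarbonyl member and 32.1 kcal/mol for the cyanomethyl member: the methoxycarbonyl member has the lower one, by 1.5 kcal/mol.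

From the gas phase to the conductor-like model of toluene the methoxycarbonyl member's barrier moves by -0.2 kcal/mol and the cyanomethyl member's by 0.0 kcal/mol; the gap between the two, counted as the cyanomethyl member's barrier less the methoxycarbonyl member's, changes from +1.3 kcal/mol to +1.5 kcal/mol, by 0.2 kcal/mol.

For the 399 pairs counted in this class, which 336 reactions make up, a barrier's move has a median size of 0.2 kcal/mol, a gap's move one of 0.2 kcal/mol, and eight of ten gaps move by no more than 0.5 kcal/mol; among the 266 pairs with a called gap in the gas phase the order is the same in the conductor-like model of toluene for 256, the other way round for none and too close to call for 10; this pair is one of those counted.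

As for a further pair of this class, carry the gap over from the gas phase to the conductor-like model of toluene unchanged and allow 0.5 kcal/mol, which covers eight cases of ten; a barrier by itself moves by 0.2 kcal/mol in the median, no further than a gap (0.2 kcal/mol); how true the continuum model is lies outside these numbers.

With 0.2 kcal/mol, the move of this pair's gap lies within the 0.5 kcal/mol that eight of ten keep; the pair's order holds: the methoxycarbonyl member has the lower barrier in the gas phase and in the conductor-like model of toluene.

How often such an estimate holds was counted on some computed cases of the class; for further cases it may hold less often.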